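`CC(=O)c1ccc([C:1]2=[CH:4][CH:7]=[CH:9][C@@H:6]2[SiH3:2])cc1>>CC(=O)c1ccc([C:1]2([SiH3:2])[CH:4]=[CH:7][CH:9]=[CH:6]2)cc1`

`CO[C:1]1=[CH:4][CH:7]=[CH:9][C@@H:6]1[SiH3:2]>>CO[C:1]1([SiH3:2])[CH:4]=[CH:7][CH:9]=[CH:6]1`

Taken from left to right as drawn, the one reaction is a [1,5]-sigmatropic shift of a silyl group around a cyclopentadiene ring and so is the other.

The 4-acetylphenyl member and the methoxy member share the same core: a five-membered carbon ring and one silyl group, with one molecule on each side of the arrow. On the left-hand side of each reaction, C6 is the saturated ring carbon, and it carries the silyl group through the silicon atom Si2, along with one hydrogen. On the right-hand side, C1 is the saturated ring carbon, and Si2 stands on it. Si2-C1 forms and Si2-C6 breaks. C1-C4 drops to a single bond, and so does C7-C9. C4-C7 rises to a double bond, and so does C6-C9.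

The one group that is changed stands on C1. In the 4-acetylphenyl member it is a benzene ring joined to C1 through one of its carbons, with an acetyl group para to that link. In the methoxy member it is a methoxy group joined to C1 through its oxygen. On both sides of each reaction, the group stands on C1, an atom whose bonds change. On the left-hand side, C1 is next to C6, the carbon holding silicon; on the right-hand side, C1 holds the group and silicon on the same carbon. The acetyl group of the 4-acetylphenyl member stands further off, across the benzene ring.

Lower means more negative or less positive, and a lower member is named only where the two differ by more than 1.0 kcal/mol; the reaction energies compared are electronic ones, for the gas phase; right-hand side less left-hand side, taken between the reactant and the product, each at its lowest located minimum: that is either member's reaction energy; at neither level is a structure relaxed again: reactants and products stand as optimised at B3LYP-D3(BJ)/def2-SVP.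

The 4-acetylphenyl member has a reaction energy of 7.8 kcal/mol at B3LYP-D3(BJ)/def2-SVP, the methoxy member one of 14.8 kcal/mol: the 4-acetylphenyl member is lower in reaction energy by 7.0 kcal/mol.

For the reaction energy at B3LYP-D3(BJ)/def2-TZVP the calculation returns 7.4 kcal/mol for the 4-acetylphenyl member and 14.1 kcal/mol for the methoxy member; the 4-acetylphenyl member's reaction energy is the lower of the two, by 6.7 kcal/mol.

The difference, the methoxy member's reaction energy less the 4-acetylphenyl member's, is what a formal exchange would cost or give: the methoxy member's reaction forwards together with the 4-acetylphenyl member's backwards.

The 4-acetylphenyl member's reaction energy shifts by -0.4 kcal/mol between B3LYP-D3(BJ)/def2-SVP and B3LYP-D3(BJ)/def2-TZVP; the methoxy member's shifts by -0.7 kcal/mol; the difference between the two changes by 0.3 kcal/mol, from +7.0 kcal/mol to +6.7 kcal/mol.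

For 132 pairs from 107 reactions of the class, this change of level shifts a reaction energy by 0.4 kcal/mol and the difference within a pair by 0.4 kcal/mol, median sizes; in eight pairs out of ten the difference changes by at most 0.8 kcal/mol; of 112 pairs with a lower member at B3LYP-D3(BJ)/def2-SVP, that member is still the lower at B3LYP-D3(BJ)/def2-TZVP in 101, the other one in none, and the call is too close in 11; that count includes this pair.

If the pair is a new one of this class, no correction is applied: the difference at B3LYP-D3(BJ)/def2-SVP is taken over at B3LYP-D3(BJ)/def2-TZVP, and eight times out of ten that misses by 0.8 kcal/mol or less; the ranking is kept in 101 of 112 ranked pairs; here the difference is no steadier than a single reaction energy, whose median shift is 0.4 kcal/mol against 0.4 kcal/mol; what is measured is the change of level, not the error of either level.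

Carried over unchanged, this pair's difference would be off by 0.3 kcal/mol, within the 0.8 kcal/mol allowed; the ranking is the same both times: the 4-acetylphenyl member lies lower at B3LYP-D3(BJ)/def2-SVP and at B3LYP-D3(BJ)/def2-TZVP.

How often such an estimate holds was counted on some computed cases of the class; for further cases it may hold less often.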